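In `CCC(=O)[N-:9][N+:6](C)=[CH2:5].CC[C:2]#[CH:1]>>CCC(=O)[N:9]1[N:6](C)[CH2:5][CH:1]=[C:2]1CC`, the bonds to be made are C5-C1 and N9-C2. As drawn, from left to right, this step is a 1,3-dipolar cycloaddition of an azomethine imine to an alkyne. The azomethine imine `[CH2:5]=[N+:6](C)[N-:9]C(=O)CC` carries a positive formal charge on N6 and a negative formal charge on N9, and a single bond joins these two nitrogens. C5 is a methylene end, doubly bonded to N6, and N6 also bears a methyl group. N9 bears a propanoyl group through its carbonyl carbon. The alkyne `[CH:1]#[C:2]CC` is terminal: C1 bears one hydrogen and C2 bears an ethyl group. C5-N6 drops to a single bond, and C1-C2, a triple bond in the alkyne, is a double bond in `CCC(=O)[N:9]1[C:2](CC)=[CH:1][CH2:5][N:6]1C`. The orientation as drawn places the hydrogen-bearing C1 on the methylene end and the ethyl-bearing C2 on N9. The product is a five-membered ring of N9, N6, C5, C1 and C2, carrying no formal charge. In it, N9 is an amide nitrogen bonded to N6, C2 and the carbonyl carbon, and N6 is an amine nitrogen bonded to N9, C5 and the methyl carbon. Barriers are told in electronic energy, at B3LYP-D3(BJ)/def2-SVP; no structure was relaxed in a solvent model: each such model acts on the gas-phase geometries as they are; each barrier stands above the separated molecules. This step's barrier stands at 6.7 kcal/mol in the gas phase and at 7.9 kcal/mol in a conductor-like polarizable continuum model of toluene: a change of +1.2 kcal/mol. In the class as counted, 187 steps, the same change of medium shifts the barrier by +1.7 kcal/mol in the median, and by +1.0 kcal/mol to +3.0 kcal/mol in eight of ten; this step is one of the counted; it lies within that span. As for a further step of this class, the class's rule gives that step's barrier in the conductor-like model of toluene as the one in the gas phase plus 1.7 kcal/mol, plus or minus 1.3 kcal/mol, the farthest that the span runs from its median; the margin is as wide as the shift scatters in the class and says nothing of a model's accuracy; at 1.3 kcal/mol the margin is over half of the median's 1.7 kcal/mol: the rule says which way the barrier shifts rather than how far. Worked through for this step, 6.7 kcal/mol plus 1.7 kcal/mol equals 8.4 kcal/mol; computed in the conductor-like model of toluene, the barrier is 7.9 kcal/mol, so that 0.5 kcal/mol lies between the two, inside the margin; had nothing been added, 1.2 kcal/mol would lie between the two.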